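The bonds at issue in `N#C[C:3]1(C#N)[CH2:9][N:1]1c1cccc(C(F)(F)F)c1>>N#C[C-:3](C#N)[N+:1](c1cccc(C(F)(F)F)c1)=[CH2:9]` are C3-C9 and N1-C9. C3-C9 breaks, and N1-C9 rises to a double bond. No new bond joins two atoms that were apart in the reactant, so the step is the opening of a ring. The reactant holds a three-membered ring of one nitrogen and two carbons, with N1, C3 and C9 as its corners. N1 bears a benzene ring, which carries a trifluoromethyl group meta to the nitrogen. C3 bears two cyano groups, and C9 is a methylene carbon with two hydrogens. Every atom of the reactant is drawn neutral: N1 has three single bonds and a lone pair, and C3 and C9 each have four bonds. With C3-C9 lost, the ring is open and the three labelled atoms form a chain with N1 in the middle. Read as electron pairs, the drawing keeps the pair of C3-C9 on C3, and the lone pair of N1 goes into N1-C9. The formal charges of the product come straight from counting bonds. N1 now has four bonds, one to the benzene ring, one to C3 and two to C9, and it carries a formal positive charge. C3 has three bonds, to N1 and to the two cyano carbons, plus a lone pair, and it carries a formal negative charge. C9 has its two hydrogens and the double bond to N1, four bonds again, and stays neutral. The net charge of the molecule is zero on both sides of the arrow. The cyano groups, the benzene ring and the trifluoromethyl group keep all their own bonds through the step.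

No structure was relaxed in a solvent: each number there rests on single points at the gas-phase geometries and is set against the gas phase; energies are electronic, at B3LYP-D3(BJ)/def2-SVP, the barrier counted from the minimum at the reactant end of the path; 0.5 kcal/mol or less counts as about the same. The calculation gives the ring opening a barrier of 24.9 kcal/mol in the gas phase. With the conductor-like model, acetonitrile lowers the barrier by 2.1 kcal/mol; toluene lowers it by 1.0 kcal/mol. With SMD, acetonitrile lowers the barrier by 1.9 kcal/mol; toluene lowers it by 1.2 kcal/mol. The conductor-like model and SMD lie within 0.5 kcal/mol of each other in the barrier, for each solvent. The charges are IAO charges. The labelled atoms are N1, the ring nitrogen as drawn, C3, the ring carbon with the two cyano groups, and C9, the ring carbon with the two hydrogens; at them C3-C9 breaks and N1-C9 rises to a double bond. Signs aside, the labelled atoms bear 0.15 e less charge at the transition state than at the reactant end of the path. Of every 100 steps computed alike whose labelled atoms bear over 0.10 e less charge, signs aside, at the transition state, acetonitrile in the conductor-like model lowers the barrier in 31, leaves it about the same in 35 and raises it in 34: this step is one of the 31 with the lower barrier; in SMD acetonitrile lowers this step's barrier. This step's gas-phase barrier is better taken from ωB97M-V/def2-TZVP, which on the same geometries gives 33.1 kcal/mol.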